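`FC(F)(F)[C:4]([O:5][C@@H:1](c1cccc(Cl)c1)[CH:6]=[CH2:2])=[NH:7]`

When people quote the barrier of this step, which number do they actually mean?

Let us begin with the bonds: N7-C2 has to be made and O5-C1 has to be broken, in `FC(F)(F)[C:4]([O:5][C@@H:1](c1cccc(Cl)c1)[CH:6]=[CH2:2])=[NH:7]>>FC(F)(F)[C:4](=[O:5])[NH:7][CH2:2]/[CH:6]=[CH:1]/c1cccc(Cl)c1`. As drawn, from left to right, this step is a [3,3]-sigmatropic rearrangement of an allylic imidate to an amide (the Overman type). Read the labels along the chain. O5 joins C1 to C4, N7 is bound to C4 by a double bond, and C6 and C2 share the other double bond, at the far end of the chain. In the same step, C4-O5 rises to a double bond and N7-C4 drops to a single bond, while C1-C6 rises to a double bond and C6-C2 drops to a single bond. At the saddle point the reacting atoms form a ring of six atoms, in a chair.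

That gives us one saddle point to talk about. How high does it stand? Does that height stay put when the kind of energy changes? And what happens when the level of theory changes?

We need a convention before any number. Energies are given in electronic energy at ωB97M-V/def2-TZVP//B3LYP-D3(BJ)/def2-SVP in the gas phase and a barrier is counted from the reactant at its lowest located minimum, unless something else is named. For this saddle point the calculation finds a barrier of 33.5 kcal/mol at ωB97M-V/def2-TZVP//B3LYP-D3(BJ)/def2-SVP in the gas phase, in electronic energy, above the reactant at its lowest located minimum.

Now walk through the kinds of energy. Zero-point energy brings us to a barrier of 32.3 kcal/mol at ωB97M-V/def2-TZVP//B3LYP-D3(BJ)/def2-SVP in the gas phase, in electronic energy with zero-point energy, above the reactant at its lowest located minimum. At B3LYP-D3(BJ)/def2-SVP in the gas phase, electronic energy with zero-point energy in place of electronic energy lowers the barrier, counted from the reactant at its lowest located minimum, by 1.2 kcal/mol. Enthalpy comes next, with a barrier of 32.0 kcal/mol at ωB97M-V/def2-TZVP//B3LYP-D3(BJ)/def2-SVP in the gas phase, in enthalpy, above the reactant at its lowest located minimum. At B3LYP-D3(BJ)/def2-SVP in the gas phase, enthalpy in place of electronic energy lowers the barrier, counted from the reactant at its lowest located minimum, by 1.5 kcal/mol. Free energy then offers a barrier of 33.0 kcal/mol at ωB97M-V/def2-TZVP//B3LYP-D3(BJ)/def2-SVP in the gas phase, in free energy (harmonic, 1 atm), above the reactant at its lowest located minimum.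

The treatment of low modes after Grimme gives each vibration an entropy between that of a harmonic oscillator and that of a free rotor, nearer the rotor the softer the vibration, while zero-point energy and enthalpy stay harmonic. With that treatment the step has a barrier of 32.7 kcal/mol at ωB97M-V/def2-TZVP//B3LYP-D3(BJ)/def2-SVP in the gas phase, in free energy (low modes after Grimme, 1 atm), above the reactant at its lowest located minimum. The other standard state comes with a barrier of 33.0 kcal/mol at ωB97M-V/def2-TZVP//B3LYP-D3(BJ)/def2-SVP in the gas phase, in free energy (harmonic, 1 M), above the reactant at its lowest located minimum, and with a barrier of 32.7 kcal/mol at ωB97M-V/def2-TZVP//B3LYP-D3(BJ)/def2-SVP in the gas phase, in free energy (low modes after Grimme, 1 M), above the reactant at its lowest located minimum.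

Next, hold the geometries fixed and change only the level of theory. The barrier in electronic energy above the reactant at its lowest located minimum in the gas phase, always with the saddle point and the minima on both sides as optimised at B3LYP-D3(BJ)/def2-SVP, comes to 27.8 kcal/mol at B3LYP-D3(BJ)/def2-SVP, 34.7 kcal/mol at M06-2X/6-311+G(d,p), 35.9 kcal/mol at ωB97X-D/def2-SVP, 33.2 kcal/mol at ωB97X-D/def2-TZVP and 33.5 kcal/mol at ωB97M-V/def2-TZVP. Each of these can also be held against the level that produced the geometries, one at a time. To begin with, set against B3LYP-D3(BJ)/def2-SVP, M06-2X/6-311+G(d,p)//B3LYP-D3(BJ)/def2-SVP raises the barrier, counted from the reactant at its lowest located minimum, by 6.9 kcal/mol; both barriers are in electronic energy in the gas phase. Next, set against B3LYP-D3(BJ)/def2-SVP, ωB97X-D/def2-SVP//B3LYP-D3(BJ)/def2-SVP raises the barrier, counted from the reactant at its lowest located minimum, by 8.1 kcal/mol; both barriers are in electronic energy in the gas phase. Finally, set against B3LYP-D3(BJ)/def2-SVP, ωB97X-D/def2-TZVP//B3LYP-D3(BJ)/def2-SVP raises the barrier, counted from the reactant at its lowest located minimum, by 5.4 kcal/mol; both barriers are in electronic energy in the gas phase.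

Where does the step lead? The step has a reaction energy of -26.3 kcal/mol at ωB97M-V/def2-TZVP//B3LYP-D3(BJ)/def2-SVP in the gas phase, in electronic energy, between the minima at the two ends of the path. It also has a reaction energy of -30.4 kcal/mol at B3LYP-D3(BJ)/def2-SVP in the gas phase, in electronic energy, between the minima at the two ends of the path.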